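Which groups sit on the reacting atoms? Here is the step: `CC(C)C[CH2:4]/[CH:7]=[CH:8]\[CH:11]=[CH:5]/[CH:6]=[CH2:9]>>CC(C)C/[CH:4]=[CH:7]/[CH:8]=[CH:11]\[CH:5]=[CH:6]/[CH3:9]`. On the left, C4 carries H4 and an isobutyl group, and it is bonded to C7. At the far end, C9 is a methylene end bonded to C6. Between them the chain holds C8, C11 and C5, and three double bonds run from C7 to C9. What must change? H4-C9 forms and H4-C4 breaks. C4-C7, C8-C11 and C5-C6 each rise to a double bond, while C7-C8, C11-C5 and C6-C9 each drop to a single bond. The step drawn here, read from left to right, is a [1,7]-sigmatropic hydrogen shift.

How high should the barrier be? The forecaster reasoned that the cis double bonds let the ends of the chain approach each other. It expected the hydrogen to pass from one face at C4 to the opposite face at C9 through a helix. The forecaster judged that a chain of this length would reach that geometry easily. The barrier should lie between a simple rotation and a homolytic carbon-hydrogen cleavage. And the reaction energy? The forecaster reasoned that turning a terminal alkene into an internal one with the conjugation kept would stabilise the product. The cis links left in the product chain should offset part of that gain. The step should therefore run mildly downhill.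

Now to the calculation: unless something else is named, an energy here is an electronic energy at ωB97M-V/def2-TZVP on geometries from B3LYP-D3(BJ)/def2-SVP in the gas phase, and a barrier is counted from the reactant at its lowest located minimum. What does the saddle point cost you? The calculation gives a barrier of 27.2 kcal/mol in electronic energy above the reactant at its lowest located minimum at ωB97M-V/def2-TZVP//B3LYP-D3(BJ)/def2-SVP in the gas phase. The blind forecast of 25.0 kcal/mol for the barrier in electronic energy above the reactant at its lowest located minimum at ωB97M-V/def2-TZVP//B3LYP-D3(BJ)/def2-SVP in the gas phase came out 2.2 kcal/mol too low.

Is that the only number you can call the barrier? Next on the ladder stands a barrier of 24.5 kcal/mol in electronic energy with zero-point energy above the reactant at its lowest located minimum at ωB97M-V/def2-TZVP//B3LYP-D3(BJ)/def2-SVP in the gas phase. The enthalpy of activation is the enthalpy difference between the saddle point and the reactant: the electronic difference plus the zero-point and thermal energy of each. Here you find a barrier of 23.7 kcal/mol in enthalpy above the reactant at its lowest located minimum at ωB97M-V/def2-TZVP//B3LYP-D3(BJ)/def2-SVP in the gas phase. The free energy brings a barrier of 26.4 kcal/mol in free energy (harmonic, 1 atm) above the reactant at its lowest located minimum at ωB97M-V/def2-TZVP//B3LYP-D3(BJ)/def2-SVP in the gas phase. With the low modes treated differently, you have a barrier of 25.8 kcal/mol in free energy (low modes after Grimme, 1 atm) above the reactant at its lowest located minimum at ωB97M-V/def2-TZVP//B3LYP-D3(BJ)/def2-SVP in the gas phase. Now change the standard state, and you meet a barrier of 26.4 kcal/mol in free energy (harmonic, 1 M) above the reactant at its lowest located minimum at ωB97M-V/def2-TZVP//B3LYP-D3(BJ)/def2-SVP in the gas phase. The last entry on the ladder is a barrier of 25.8 kcal/mol in free energy (low modes after Grimme, 1 M) above the reactant at its lowest located minimum at ωB97M-V/def2-TZVP//B3LYP-D3(BJ)/def2-SVP in the gas phase.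

What if you keep the geometries and change the level? On the geometries optimised at B3LYP-D3(BJ)/def2-SVP, the saddle point's and those of the minima on both sides, the barrier in electronic energy above the reactant at its lowest located minimum in the gas phase comes to 21.0 kcal/mol at B3LYP-D3(BJ)/def2-SVP, 24.7 kcal/mol at M06-2X/6-31G(d), 20.9 kcal/mol at PBE0-D3(BJ)/def2-TZVP and 27.2 kcal/mol at ωB97M-V/def2-TZVP. Set against the geometry's own level, in electronic energy in the gas phase, the change from B3LYP-D3(BJ)/def2-SVP to M06-2X/6-31G(d)//B3LYP-D3(BJ)/def2-SVP raises the barrier, counted from the reactant at its lowest located minimum, by 3.7 kcal/mol. The other comparison shows little change: in electronic energy in the gas phase, the change from B3LYP-D3(BJ)/def2-SVP to PBE0-D3(BJ)/def2-TZVP//B3LYP-D3(BJ)/def2-SVP moves the barrier, counted from the reactant at its lowest located minimum, by 0.1 kcal/mol, which counts as about the same.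

What does a continuum medium do? For acetonitrile, going from the gas phase to a conductor-like polarizable continuum model of acetonitrile at B3LYP-D3(BJ)/def2-SVP, in electronic energy, moves the barrier, counted from the reactant at its lowest located minimum, by 0.7 kcal/mol, which counts as about the same, and going from the gas phase to the SMD (solvation model based on density) continuum model of acetonitrile at B3LYP-D3(BJ)/def2-SVP, in electronic energy, moves the barrier, counted from the reactant at its lowest located minimum, by 0.4 kcal/mol, which counts as about the same. For toluene, going from the gas phase to a conductor-like polarizable continuum model of toluene at B3LYP-D3(BJ)/def2-SVP, in electronic energy, moves the barrier, counted from the reactant at its lowest located minimum, by 0.4 kcal/mol, which counts as about the same, and going from the gas phase to the SMD (solvation model based on density) continuum model of toluene at B3LYP-D3(BJ)/def2-SVP, in electronic energy, moves the barrier, counted from the reactant at its lowest located minimum, by 0.0 kcal/mol, which counts as about the same.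

Where does the step lead? You get a reaction energy of -4.6 kcal/mol in electronic energy between the minima at the two ends of the path at B3LYP-D3(BJ)/def2-SVP in the gas phase. The step also shows a reaction energy of -4.5 kcal/mol in electronic energy between the minima at the two ends of the path at ωB97M-V/def2-TZVP//B3LYP-D3(BJ)/def2-SVP in the gas phase. You then have a reaction energy of -2.8 kcal/mol in electronic energy between the separate, relaxed molecules of the two sides at ωB97M-V/def2-TZVP//B3LYP-D3(BJ)/def2-SVP in the gas phase. The blind forecast of -3.0 kcal/mol for the reaction energy in electronic energy between the separate, relaxed molecules of the two sides at ωB97M-V/def2-TZVP//B3LYP-D3(BJ)/def2-SVP in the gas phase came out 0.2 kcal/mol too low, which counts as a hit.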